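`C[C:1](C)=[CH:3]/[C:6](O)=[CH:7]/N`

Which bonds have to be made and broken among C1, C3, C6 and C7 in `C[C:1](C)=[CH:3]/[C:6](O)=[CH:7]/N>>C[C:1]1(C)[CH:3]=[C:6](O)[CH:7]1N`? The steps of one class all share one pattern of changing bonds between the same elements; in this step a carbon-carbon bond forms, a carbon-carbon single bond becomes a double bond and two carbon-carbon double bonds become single bonds; the members are steps that start from one molecule, taken from a public data set and computed anew. In the steps of one class the same bonds change and the same ones share an atom; the members have at most 10 non-hydrogen atoms.

What is the reactant? It is an open-chain diene with four carbons in a row, C1, C3, C6 and C7, and the two double bonds C1-C3 and C6-C7 joined through the single bond C3-C6.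

What sits on these four atoms? C1 bears two methyl groups and C3 one hydrogen. C6 carries a hydroxy group, and C7 carries one hydrogen and an amino group.

Which bonds change between them? A new bond C1-C7 forms between the two ends of the chain. C1-C3 drops to a single bond, C6-C7 drops to a single bond, and C6-C3 rises to a double bond.

What is new in the product? C1-C7 closes a four-membered carbon ring, a cyclobutene, whose one double bond is C6-C3. C1 is a saturated ring carbon with the two methyl groups, C7 a saturated ring carbon with the amino group and one hydrogen, and C6 a carbon of the ring double bond with the hydroxy group.

Barriers from the minimum at the reactant end of the path, in electronic energy, in the gas phase, on geometries optimised at B3LYP-D3(BJ)/def2-SVP. The barrier of this step: 39.4 kcal/mol at M06-2X/def2-TZVP; 38.1 kcal/mol at ωB97M-V/def2-TZVP; the move, -1.3 kcal/mol. The class's own record, 388 steps computed alike: a median move of -1.5 kcal/mol, eight of ten from -1.9 kcal/mol to -1.1 kcal/mol: this step lies inside that span. For a next step of this class computed alike: add the class's median to the barrier at M06-2X/def2-TZVP and allow for 0.4 kcal/mol: in eight of ten or more of these steps the sum lay that near the barrier at ωB97M-V/def2-TZVP. This step itself: 39.4 kcal/mol at M06-2X/def2-TZVP against 38.1 kcal/mol at ωB97M-V/def2-TZVP, 1.3 kcal/mol apart; with the median added 37.9 kcal/mol, 0.2 kcal/mol apart: within the allowance. The 388 steps counted include this step.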